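In `C[C:9](=O)[O:6]/[CH:4]=[CH:2]\[CH:7]=[N:3]\c1cccnc1>>C[C:9](=O)[N:3](c1cccnc1)/[CH:7]=[CH:2]\[CH:4]=[O:6]` one bond has to be made and one has to be broken: N3-C9 forms and O6-C9 breaks. As drawn, from left to right, this step is a 1,5-shift of an acyl group from oxygen to nitrogen. The chain between the two ends has to reorganise as well: C7-C2 rises to a double bond, C4-O6 rises to a double bond, N3-C7 drops to a single bond and C2-C4 drops to a single bond.

Before any number for this step can be trusted, a sceptic has to ask what it counts. Which kind of energy does it belong to? From which point is it measured? How far does it move when either choice is changed?

The terms have to be fixed first: the level is ωB97M-V/def2-TZVP//B3LYP-D3(BJ)/def2-SVP in the gas phase and the energies are given in electronic energy, unless something else is named; a barrier is counted from the reactant at its lowest located minimum. On those terms the calculation places the saddle point at a barrier of 16.3 kcal/mol in electronic energy above the reactant at its lowest located minimum at ωB97M-V/def2-TZVP//B3LYP-D3(BJ)/def2-SVP in the gas phase.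

Does zero-point energy move that figure? With it, the step has a barrier of 16.1 kcal/mol in electronic energy with zero-point energy above the reactant at its lowest located minimum at ωB97M-V/def2-TZVP//B3LYP-D3(BJ)/def2-SVP in the gas phase. Going from electronic energy to electronic energy with zero-point energy at B3LYP-D3(BJ)/def2-SVP in the gas phase moves the barrier, counted from the reactant at its lowest located minimum, by 0.2 kcal/mol, which counts as about the same.

Enthalpy is the next kind to test, and the computed value is a barrier of 15.3 kcal/mol in enthalpy above the reactant at its lowest located minimum at ωB97M-V/def2-TZVP//B3LYP-D3(BJ)/def2-SVP in the gas phase. Going from electronic energy to enthalpy at B3LYP-D3(BJ)/def2-SVP in the gas phase moves the barrier, counted from the reactant at its lowest located minimum, by 1.0 kcal/mol, which counts as about the same.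

What happens with free energy? Here the calculation arrives at a barrier of 18.3 kcal/mol in free energy (harmonic, 1 atm) above the reactant at its lowest located minimum at ωB97M-V/def2-TZVP//B3LYP-D3(BJ)/def2-SVP in the gas phase. Going from electronic energy to free energy (harmonic, 1 atm) at B3LYP-D3(BJ)/def2-SVP in the gas phase raises the barrier, counted from the reactant at its lowest located minimum, by 2.0 kcal/mol.

The treatment of the low modes still has to be checked. That treatment yields a barrier of 17.5 kcal/mol in free energy (low modes after Grimme, 1 atm) above the reactant at its lowest located minimum at ωB97M-V/def2-TZVP//B3LYP-D3(BJ)/def2-SVP in the gas phase.

One choice remains open for a free energy. A standard state names the concentration or pressure at which each species is taken to stand when its free energy is quoted. What does the other standard state do to these values? The harmonic treatment there comes to a barrier of 18.3 kcal/mol in free energy (harmonic, 1 M) above the reactant at its lowest located minimum at ωB97M-V/def2-TZVP//B3LYP-D3(BJ)/def2-SVP in the gas phase. The low-mode treatment there comes to a barrier of 17.5 kcal/mol in free energy (low modes after Grimme, 1 M) above the reactant at its lowest located minimum at ωB97M-V/def2-TZVP//B3LYP-D3(BJ)/def2-SVP in the gas phase.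

Now the starting point needs the same scrutiny. Every figure so far shares the zero named at the outset. The minimum at the end of the path is a starting point of its own. Counted from there, the step has a barrier of 11.7 kcal/mol in electronic energy above the minimum at the reactant end of the path at ωB97M-V/def2-TZVP//B3LYP-D3(BJ)/def2-SVP in the gas phase.

Where does the step lead? The calculation reports a reaction energy in electronic energy between the minima at the two ends of the path at ωB97M-V/def2-TZVP//B3LYP-D3(BJ)/def2-SVP in the gas phase that comes to -2.7 kcal/mol. The step shows a reaction energy in electronic energy between the minima at the two ends of the path at B3LYP-D3(BJ)/def2-SVP in the gas phase that comes to -3.9 kcal/mol.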